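`C[C:9]#[N+:8][CH2-:5].O=[N+]([O-])[C:6]1=[CH:1]CCC1`

What does a methyl group on C9, in place of hydrogen, do to the barrier of the cycloaddition `C[C:9]#[N+:8][CH2-:5].O=[N+]([O-])[C:6]1=[CH:1]CCC1>>C[C:9]1=[N:8][CH2:5][C@@:6]2([N+](=O)[O-])CCC[C@@H:1]12`, and what differs at the transition state?

C9 sits at one end of `[CH2-:5][N+:8]#[C:9]C` and carries the methyl group, while N8 stands between C9 and the methylene carbon C5. In `[CH:9]#[N+:8][CH2-:5]`, the partner of the hydrogen member, C9 carries hydrogen instead. Both add to `O=[N+]([O-])[C:6]1=[CH:1]CCC1`, whose alkene carbons are C6, bearing the nitro group, and C1, bearing a hydrogen. Two bonds form, C9-C1 and C5-C6, while C1-C6 drops to a single bond and N8-C9 drops from a triple to a double bond. The varied group stands directly on C9, an atom that gains a bond.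

The forecaster reasoned that the methyl group would push up the filled orbital of the dipole and lower the barrier a little. It reasoned that the same donation would also stabilize the free molecule and eat part of that gain. The forecaster expected the methyl group to pay a penalty near the ring methylene beside C1 and near the hydrogen on C1. It judged that this penalty would outweigh the electronic gain and that the substituted dipole would have to bend further. The forecaster concluded that the hydrogen member would have the lower barrier and that a gap of a size it named would separate the two members.

Here the level is ωB97M-V/def2-TZVP//B3LYP-D3(BJ)/def2-SVP in the gas phase, energies are told in electronic energy and a barrier is measured from the separated molecules, save where something else is named. On the order of the two barriers, the blind forecast that the hydrogen member would have the lower barrier does not hold: the barrier in electronic energy above the separated molecules at ωB97M-V/def2-TZVP//B3LYP-D3(BJ)/def2-SVP in the gas phase for the methyl member, -1.8 kcal/mol, is lower than that for the hydrogen member, 0.3 kcal/mol. From one member to the other, the barrier in electronic energy above the separated molecules at ωB97M-V/def2-TZVP//B3LYP-D3(BJ)/def2-SVP in the gas phase of the methyl member lies 2.1 kcal/mol below that of the hydrogen member. The blind forecast of 1.5 kcal/mol for the gap by which the hydrogen member would lie below the other, both barriers taken in electronic energy above the separated molecules at ωB97M-V/def2-TZVP//B3LYP-D3(BJ)/def2-SVP in the gas phase, came out 3.6 kcal/mol too large.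

The transition states come next. The group stands on C9, and the bond to ask about now is C9-C1. In the optimised structures, C9-C1 at the transition state of the methyl member, 2.33 Å, is longer than that bond at the transition state of the hydrogen member, 2.27 Å. At the methylene end, C5-C6 at the transition state of the methyl member, 2.83 Å, is longer than that bond at the transition state of the hydrogen member, 2.74 Å. Within the hydrogen member, C9-C1 at the transition state of the hydrogen member, 2.27 Å, is shorter than C5-C6, 2.74 Å. Within the methyl member, C9-C1 at the transition state of the methyl member, 2.33 Å, is shorter than C5-C6, 2.83 Å.

For the progress of the bonds, the bond orders are of Wiberg's kind, in the IAO basis, at B3LYP-D3(BJ)/def2-SVP. The two members are about the same in the mean share of their change in bond order that the two forming bonds have made and the synchronicity, all at the transition state, and the transition state is early in both members.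

Turning to where the step ends, the reaction energy in electronic energy between the separate, relaxed molecules of the two sides at ωB97M-V/def2-TZVP//B3LYP-D3(BJ)/def2-SVP in the gas phase for the methyl member, -81.6 kcal/mol, is lower than that for the hydrogen member, -79.2 kcal/mol. At the level of the geometries, the barrier in electronic energy above the separated molecules at B3LYP-D3(BJ)/def2-SVP in the gas phase for the methyl member, -5.9 kcal/mol, is lower than that for the hydrogen member, -3.3 kcal/mol.

Does the C5-C6 distance at the transition state go along with the barrier here?

In this pair the lower barrier in electronic energy above the separated molecules at ωB97M-V/def2-TZVP//B3LYP-D3(BJ)/def2-SVP in the gas phase goes with the longer C5-C6 distance at the transition state.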